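Let us write on the board what has to happen to the bonds. Two bonds form between the diene `CC/[CH:6]=[CH:2]/[CH:5]=[CH2:3]` and the dienophile `C/[CH:7]=[CH:9]/C#N`, and no bond breaks outright. In the diene, C2-C6 and C3-C5 drop to single bonds and C5-C2 rises to a double bond; in the dienophile, C7-C9 drops to a single bond. We mark the ends: C3 is the methylene end, C6 carries the ethyl group, C7 carries the methyl group and C9 carries the cyano group.

Now the fork. The ends can pair in two ways. In the ortho pairing, C3-C7 and C6-C9 form, and the cyano-bearing C9 is bonded to C6: `CC/[CH:6]=[CH:2]/[CH:5]=[CH2:3].C/[CH:7]=[CH:9]/C#N>>CC[C@H:6]1[CH:2]=[CH:5][CH2:3][C@@H:7](C)[C@@H:9]1C#N`. In the meta pairing, C3-C9 and C6-C7 form, and the methyl-bearing C7 is bonded to C6: `CC/[CH:6]=[CH:2]/[CH:5]=[CH2:3].C/[CH:7]=[CH:9]/C#N>>CC[C@H:6]1[CH:2]=[CH:5][CH2:3][C@H:9](C#N)[C@H:7]1C`. Each pairing then goes by two names, exo and endo, with the same bonds changing and the reacting atoms in a ring of six atoms at the transition state. We have four products on the board: `CC[C@H]1C=CC[C@@H](C)[C@@H]1C#N` from the exo ortho path, `CC[C@H]1C=CC[C@H](C#N)[C@H]1C` from the exo meta path, `CC[C@@H]1C=CC[C@H](C#N)[C@H]1C` from the endo meta path and `CC[C@H]1C=CC[C@H](C)[C@H]1C#N` from the endo ortho path.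

What do we want to know? Which of the four paths has the lowest barrier? Does the gap lie between the pairings, between exo and endo, or both? How far have the new bonds come at each transition state, and does any charge there go along with the barrier?

We begin with the progress of the new bonds. By bond order is meant the Wiberg bond order in the IAO basis, by charge the IAO charge, at B3LYP-D3(BJ)/def2-SVP. Going through the paths in turn, on average the two forming bonds stand at 36% of their change in bond order at the transition state of the exo ortho path. Next, on average the two forming bonds stand at 37% of their change in bond order at the transition state of the exo meta path. Then on average the two forming bonds stand at 36% of their change in bond order at the transition state of the endo meta path, and on average the two forming bonds stand at 36% of their change in bond order at the transition state of the endo ortho path. Where does that place the saddle points along the way? The transition state is early in all four paths. And how evenly do the two forming bonds share the work? In rising order of the synchronicity at the transition state: the exo ortho path, 0.78, and the endo ortho path, 0.82, about the same; the exo meta path, 0.88; the endo meta path, 0.94. Looking at one path by itself, at the transition state of the endo meta path, C6-C7 and C3-C9 are about equally far along.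

Now the heights of the four saddle points. What follows is electronic energy at ωB97M-V/def2-TZVP on geometries from B3LYP-D3(BJ)/def2-SVP in the gas phase wherever nothing else is named, with each barrier counted from the separated molecules. In rising order of the barrier in electronic energy above the separated molecules at ωB97M-V/def2-TZVP//B3LYP-D3(BJ)/def2-SVP in the gas phase: the exo ortho path, 19.3 kcal/mol; the exo meta path, 20.4 kcal/mol, and the endo ortho path, 20.6 kcal/mol, about the same; the endo meta path, 21.8 kcal/mol. Between them the four paths span a range of 2.5 kcal/mol between the lowest and the highest value of the barrier in electronic energy above the separated molecules at ωB97M-V/def2-TZVP//B3LYP-D3(BJ)/def2-SVP in the gas phase in the series. Let us put the two exo paths side by side, where only the pairing differs. The barrier in electronic energy above the separated molecules at ωB97M-V/def2-TZVP//B3LYP-D3(BJ)/def2-SVP in the gas phase of the exo meta path lies 1.1 kcal/mol above that of the exo ortho path. The exo ortho path is favoured over the exo meta path, of the paths computed. Then we keep the ortho pairing and swap the shape: the barrier in electronic energy above the separated molecules at ωB97M-V/def2-TZVP//B3LYP-D3(BJ)/def2-SVP in the gas phase of the endo ortho path lies 1.3 kcal/mol above that of the exo ortho path.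

What do the two sides of each reaction come to? In the order of the products on the board, the calculation finds a reaction energy on the exo ortho path of -44.8 kcal/mol in electronic energy between the separate, relaxed molecules of the two sides at ωB97M-V/def2-TZVP//B3LYP-D3(BJ)/def2-SVP in the gas phase. Then comes a reaction energy on the exo meta path of -43.2 kcal/mol in electronic energy between the separate, relaxed molecules of the two sides at ωB97M-V/def2-TZVP//B3LYP-D3(BJ)/def2-SVP in the gas phase. Next stands a reaction energy on the endo meta path of -43.7 kcal/mol in electronic energy between the separate, relaxed molecules of the two sides at ωB97M-V/def2-TZVP//B3LYP-D3(BJ)/def2-SVP in the gas phase. The board closes with a reaction energy on the endo ortho path of -44.3 kcal/mol in electronic energy between the separate, relaxed molecules of the two sides at ωB97M-V/def2-TZVP//B3LYP-D3(BJ)/def2-SVP in the gas phase.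

What charge do the reacting carbons carry at the transition states? At C9, the ortho pair shows a charge of -0.22 e on C9 at the transition state of the exo ortho path and a charge of -0.21 e on C9 at the transition state of the endo ortho path. The meta pair shows a charge of -0.20 e on C9 at the transition state of the exo meta path and a charge of -0.19 e on C9 at the transition state of the endo meta path. The remaining end to look at is C6, which carries the ethyl group. In rising order of the charge on C6 at the transition state: the endo meta path, -0.10 e, and the exo meta path, -0.10 e, about the same; the endo ortho path, -0.07 e, and the exo ortho path, -0.07 e, about the same. Does the barrier go along with the charge on C6 at the transition state?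

Among the four paths, in every pair that differs in both, the lower barrier in electronic energy above the separated molecules at ωB97M-V/def2-TZVP//B3LYP-D3(BJ)/def2-SVP in the gas phase goes with the less negative charge on C6 at the transition state; in two further pairs the barrier differs though that charge does not.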